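Question: in `O=[c:8]1[o:3][c:7](-c2c(F)c(F)c(F)c(F)c2F)[n:4][n:6]1C1CC1>>O=[C:8]=[O:3].Fc1c(F)c(F)c([C:7]#[N+:4][N-:6]C2CC2)c(F)c1F`, which bonds between the labelled atoms change, and how high is the barrier of this step?

The step drawn here, read from left to right, is a loss of carbon dioxide from a 1,3,4-oxadiazol-2(3H)-one to a nitrile imine.

Two bonds have to break, C7-O3 and N6-C8, and the drawing shows no new bond between atoms that were unbonded in the reactant. Both lie in the single heterocycle of the reactant, a five-membered ring that runs through C8, O3, C7, N4 and N6 and closes back on C8. C8 is the carbonyl carbon of that ring: it bears an exocyclic oxygen by a double bond and is joined by single bonds to O3 and N6. C7 stands between O3 and N4, with a double bond to N4, and carries a pentafluorophenyl group, a benzene ring with fluorine on all five remaining positions. N6 carries a cyclopropyl group, and N4 carries no substituent. The reactant is drawn neutral, with no formal charges. The two bonds that break share no atom, and they divide the ring into a two-atom part, C8 with O3, and a three-atom part, C7 with N4 and N6. In carbon dioxide, C8-O3 rises to a double bond, and C8 bears two double bonds to oxygen. In the nitrile imine, C7-N4 rises to a triple bond, and C7 bears that triple bond and the pentafluorophenyl group. N4 now has a formal positive charge, and N6 has a formal negative charge beside its cyclopropyl group.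

In the steps of this class one molecule passes through the saddle point; either barrier is a height above the reactant at its lowest located minimum; energies, harmonic frequencies and geometries are from B3LYP-D3(BJ)/def2-SVP, the gas ideal, 1 atm, 298.15 K. A free energy of activation holds more than the electronic barrier: the changes in zero-point energy and thermal enthalpy, and the entropy change times minus the temperature. The correction of -4.6 kcal/mol carries this step's electronic barrier, 52.8 kcal/mol, to the barrier in free energy, 48.2 kcal/mol. 111 steps of the class are counted: their median correction is -4.8 kcal/mol, and four of five run from -5.7 kcal/mol to -4.2 kcal/mol; this step's correction lies inside that range. The electronic barrier of a further step, lowered by 4.8 kcal/mol, estimates the barrier in free energy; the margin, 0.9 kcal/mol, was enough for at least four in five counted steps. Applied here the rule yields 48.0 kcal/mol, the calculation 48.2 kcal/mol; that leaves 0.2 kcal/mol, which is inside the margin.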